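Student: When someone quotes "the barrier" of a step like this one, which number do they mean?

Tutor: Let us read the drawing before we touch any energy: `FC(F)(F)c1ccc([N:3]=[N+:5]=[N-:1])cc1.c1coc([C:4]#[CH:6])c1>>FC(F)(F)c1ccc(-[n:3]2[n:5][n:1][cH:6][c:4]2-c2ccco2)cc1`. N3 carries a benzene ring with a trifluoromethyl group in the para position. N5 stands between N3 and N1, and as drawn it bears the positive formal charge while N1 bears the negative one. On the other partner, C4 carries a furan ring and C6 carries a hydrogen. The new bonds are N3-C4 and N1-C6, and they close a five-membered ring of N3, N5, N1, C6 and C4. The step drawn here, read from left to right, is a 1,3-dipolar cycloaddition of an azide to an alkyne.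

So there is one saddle point to discuss, and three questions to put to it. How high does it stand? Does that height move when we change the kind of energy? Does it move when we change the level of theory on the same geometries?

The setting, unless another is named: electronic energy, ωB97M-V/def2-TZVP//B3LYP-D3(BJ)/def2-SVP, the gas phase, with a barrier measured from the complex of the two partners. In that setting the step has a barrier that comes to 25.9 kcal/mol above the complex of the two partners, in electronic energy at ωB97M-V/def2-TZVP//B3LYP-D3(BJ)/def2-SVP in the gas phase.

Now walk up the ladder of energies from that bare electronic value. The next rung is a barrier that comes to 25.6 kcal/mol above the complex of the two partners, in electronic energy with zero-point energy at ωB97M-V/def2-TZVP//B3LYP-D3(BJ)/def2-SVP in the gas phase.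

The enthalpy of activation is the difference in heat content between the saddle point and the starting structure, with thermal motion and the pressure-volume term included. For our step the calculation arrives at a barrier that comes to 24.8 kcal/mol above the complex of the two partners, in enthalpy at ωB97M-V/def2-TZVP//B3LYP-D3(BJ)/def2-SVP in the gas phase.

Free energy comes with two treatments of the low modes and two standard states, so it has four entries. The harmonic treatment gives a barrier that comes to 26.5 kcal/mol above the complex of the two partners, in free energy (harmonic, 1 atm) at ωB97M-V/def2-TZVP//B3LYP-D3(BJ)/def2-SVP in the gas phase. Its companion entry is a barrier that comes to 26.5 kcal/mol above the complex of the two partners, in free energy (harmonic, 1 M) at ωB97M-V/def2-TZVP//B3LYP-D3(BJ)/def2-SVP in the gas phase. Turning to the low modes, we reach a barrier that comes to 26.3 kcal/mol above the complex of the two partners, in free energy (low modes after Grimme, 1 atm) at ωB97M-V/def2-TZVP//B3LYP-D3(BJ)/def2-SVP in the gas phase. The last rung is a barrier that comes to 26.3 kcal/mol above the complex of the two partners, in free energy (low modes after Grimme, 1 M) at ωB97M-V/def2-TZVP//B3LYP-D3(BJ)/def2-SVP in the gas phase.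

Now keep the geometries and change the level of theory instead. The barrier in electronic energy above the complex of the two partners in the gas phase, always with the saddle point and the minima on both sides as optimised at B3LYP-D3(BJ)/def2-SVP, comes to 21.9 kcal/mol at B3LYP-D3(BJ)/def2-SVP, 20.1 kcal/mol at B3LYP-D3(BJ)/6-31G(d), 26.1 kcal/mol at ωB97X-D/6-311+G(d,p), 26.9 kcal/mol at ωB97X-D/def2-TZVP and 25.9 kcal/mol at ωB97M-V/def2-TZVP.

Each of these can also be read against the level that produced the geometry. Set against B3LYP-D3(BJ)/def2-SVP, B3LYP-D3(BJ)/6-31G(d)//B3LYP-D3(BJ)/def2-SVP lowers the barrier, counted from the complex of the two partners, by 1.8 kcal/mol; both barriers are in electronic energy in the gas phase. Next, set against B3LYP-D3(BJ)/def2-SVP, ωB97X-D/6-311+G(d,p)//B3LYP-D3(BJ)/def2-SVP raises the barrier, counted from the complex of the two partners, by 4.2 kcal/mol; both barriers are in electronic energy in the gas phase. Finally, set against B3LYP-D3(BJ)/def2-SVP, ωB97X-D/def2-TZVP//B3LYP-D3(BJ)/def2-SVP raises the barrier, counted from the complex of the two partners, by 5.0 kcal/mol; both barriers are in electronic energy in the gas phase.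

That leaves the place where the step leads, the closed ring. The step ends on a reaction energy that comes to -63.4 kcal/mol between the minima at the two ends of the path, in electronic energy at ωB97M-V/def2-TZVP//B3LYP-D3(BJ)/def2-SVP in the gas phase. The path also carries a reaction energy that comes to -59.5 kcal/mol between the minima at the two ends of the path, in electronic energy at B3LYP-D3(BJ)/def2-SVP in the gas phase.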